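In `C[C:7]1=[C:5](C(F)(F)F)[CH2:6][CH:8]=[CH:1][CH2:11]1>>C[c:7]1[c:5](C(F)(F)F)[cH:6][cH:8][cH:1][cH:11]1.[H][H]`, a trifluoromethyl group sits on C5, next to the reacting carbon C6, and a methyl group sits on C7, next to the reacting carbon C11. As drawn, from left to right, this step is a loss of dihydrogen from a cyclohexa-1,4-diene to an arene.

How is the ring of `C[C:7]1=[C:5](C(F)(F)F)[CH2:6][CH:8]=[CH:1][CH2:11]1` built? It has six carbons. C6 and C11 are its two methylene carbons, each bearing two hydrogens. One way round the ring, the path from C6 to C11 runs through C5 and C7, which are joined by a double bond. The other way, it runs through C8 and C1, each bearing one hydrogen and also joined by a double bond.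

Which bonds to hydrogen change? The bonds H6-C6 and C11-H11 break, and the new bond H6-H11 forms, giving `[H][H]`.

What is new in `C[c:7]1[cH:11][cH:1][cH:8][cH:6][c:5]1C(F)(F)F`? Its ring is a benzene ring, and C6 and C11 each now bear one hydrogen. C6-C5, C6-C8, C7-C11 and C11-C1 gain double-bond character, and C5-C7 and C1-C8, double as drawn in the diene, give up double-bond character.

Barriers from the reactant at its lowest located minimum, in electronic energy, in the gas phase, on geometries optimised at B3LYP-D3(BJ)/def2-SVP. +3.8 kcal/mol: by so much this step's barrier moves from B3LYP-D3(BJ)/def2-SVP, 46.0 kcal/mol, to ωB97M-V/def2-TZVP, 49.8 kcal/mol. That move has a median of +3.6 kcal/mol in its class (100 steps computed alike) and runs from +3.2 kcal/mol to +4.0 kcal/mol in eight of ten: this step lies inside that span. Take the barrier at B3LYP-D3(BJ)/def2-SVP of a next step computed alike and add the median of its class; the barrier at ωB97M-V/def2-TZVP should lie within 0.4 kcal/mol of that: eight of ten or more of the counted steps lay inside. If nothing is added, this step's barrier at B3LYP-D3(BJ)/def2-SVP is 3.8 kcal/mol off the one at ωB97M-V/def2-TZVP; adding the median gives 49.6 kcal/mol and leaves 0.2 kcal/mol: within the allowance. This step is not among the 100 steps counted.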